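Which bonds have to be made and broken in `CO[C:2]1=[CH:6][C@@H:7](C[Si](C)(C)C)[C:1]1=O>>CO[C:2](/[CH:6]=[CH:7]/C[Si](C)(C)C)=[C:1]=O`, and what stands at the reacting atoms on each side?

As drawn, from left to right, this step is an electrocyclic ring opening of a cyclobutenone to a vinylketene.

C1-C7 breaks. No pair of atoms that is unbonded in the reactant is bonded in the product. C1-C2 rises to a double bond. C6-C7 rises to a double bond. C2-C6 drops to a single bond.

The reactant `CO[C:2]1=[CH:6][C@@H:7](C[Si](C)(C)C)[C:1]1=O` is a cyclobutenone, a four-membered carbon ring. Its ring atoms run C1, C2, C6, C7, and C1 is the carbonyl carbon. C2 carries the methoxy group, and C6 carries one hydrogen. C7 is a stereocentre, carrying one hydrogen and the trimethylsilylmethyl group.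

The product `CO[C:2](=[C:1]=O)/[CH:6]=[CH:7]/C[Si](C)(C)C` is an open-chain vinylketene. C1 is the central carbon of the ketene unit, doubly bonded to its oxygen and to C2. C7 is an alkene carbon in this structure and no stereocentre. Across C6-C7 the double bond is drawn trans, with C2 on one side and the methylene of the trimethylsilylmethyl group on the other.

The comparison is of electronic energies in the gas phase; reaction energies are differences between the reactant and the product, each at its lowest located minimum; the two levels differ in how the energy is computed, not in the structures: the geometries are those of B3LYP-D3(BJ)/def2-SVP. At B3LYP-D3(BJ)/def2-SVP this step's reaction energy is 9.9 kcal/mol; at B3LYP-D3(BJ)/def2-TZVP it is 6.2 kcal/mol: a shift of -3.7 kcal/mol. In this class, with 919 steps counted, the median shift is -1.8 kcal/mol, with eight of ten between -2.9 kcal/mol and -0.7 kcal/mol; this step is among those counted and lies under that span. On a further step of the class, its reaction energy at B3LYP-D3(BJ)/def2-SVP less 1.8 kcal/mol stands for the one at B3LYP-D3(BJ)/def2-TZVP, allowing 1.1 kcal/mol, that span's farthest reach from its median; what the margin covers is the shift's spread among the counted steps, not the error of either level. On this step: 9.9 kcal/mol less 1.8 kcal/mol gives 8.1 kcal/mol, against 6.2 kcal/mol at B3LYP-D3(BJ)/def2-TZVP; the difference, 1.9 kcal/mol, is outside the margin.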